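`C[Se@@:1](=[O:6])[C@@:2]1(C=O)CCCCC[CH2:8]1`

In the structure as drawn, selenium Se1 carries three groups: a methyl group, the oxygen O6 and the ring carbon C2. C2 is quaternary: besides Se1 it bears a formyl group and two ring neighbours, one of which is C8. The ring holds seven carbon atoms. C8 is a methylene group of that ring, and H8 is one of its two hydrogens. Going from O6 through Se1, C2 and C8 to H8 leads along a chain of five atoms, and the two ends of that chain are the atoms that join. The step as drawn is `C[Se@@:1](=[O:6])[C@@:2]1(C=O)CCCCC[CH2:8]1>>C[Se:1][OH:6].O=C[C:2]1=[CH:8]CCCCC1`.

As drawn, from left to right, this step is a selenoxide syn elimination.

Three drawn bonds are at stake. H8-O6 forms, and H8-C8 and C2-Se1 break. C8-C2 rises to a double bond, and Se1-O6 drops to a single bond. Selenium leaves with its methyl group, O6 and H8, while the formyl group stays on C2, now an alkene carbon of the same ring. The calculation has the reacting atoms in a ring of five atoms at the transition state, and the form is s-cis: the oxygen of the formyl group lies on the same side of its bond to C2 as the forming double bond C8-C2.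

Here the level is B3LYP-D3(BJ)/def2-SVP in the gas phase, energies are told in electronic energy and a barrier is measured from the minimum at the reactant end of the path, save where something else is named. Bond orders are Wiberg bond orders in the IAO basis and charges are IAO charges.

Take H8 with its two partners C8 and O6, and C2-Se1 beside them: at 24% of the stretch of the path in which the bonds change, the electronic energy at B3LYP-D3(BJ)/def2-SVP in the gas phase is 2.7 kcal/mol above the minimum at the reactant end of the path, with H8-O6 at 1.96 Å (bond order 0.07), H8-C8 at 1.11 Å (0.86), C2-Se1 at 2.35 Å (0.57).

Where on the way does the transition state lie? 62% of the stretch of the path in which the bonds change lies before the transition state. And how does it stand when judged by the bonds? Judged by how far the bond changes have come at the transition state, 43% on average (under 40% early, over 60% late), the transition state is central; the per cent of the stretch says where it lies on the way, which is another measure. How high does it stand? The climb to it comes out as a barrier of 7.5 kcal/mol above the minimum at the reactant end of the path, in electronic energy at B3LYP-D3(BJ)/def2-SVP in the gas phase. The same climb comes out as a barrier of 17.8 kcal/mol above the minimum at the reactant end of the path, in electronic energy at ωB97M-V/def2-TZVP//B3LYP-D3(BJ)/def2-SVP in the gas phase.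

The path has a single stage. Do H8-C8 and H8-O6 change one after the other, or at once? Along the path H8-C8 and H8-O6 change together. Which of these two has come further at the transition state? At the transition state, H8-C8 and H8-O6 are about equally far along.

Turn again to H8-O6, H8-C8 and C2-Se1: at 100% of the stretch of the path in which the bonds change, the electronic energy at B3LYP-D3(BJ)/def2-SVP in the gas phase is 9.3 kcal/mol below the minimum at the reactant end of the path, with H8-O6 at 0.99 Å (bond order 0.80), H8-C8 at 1.89 Å (0.07), C2-Se1 at 2.90 Å (0.05). At 100% of that stretch the path is not yet at its end: the energy there lies 5.9 kcal/mol above the minimum at the product end of the path. The step has a reaction energy of -15.2 kcal/mol between the minima at the two ends of the path, in electronic energy at B3LYP-D3(BJ)/def2-SVP in the gas phase.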